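`[CH:2]#[N+:9][CH2-:6].COc1ccc([C:8]#[CH:5])cc1`

How much does the barrier of this ring formation change when the group on C8 of the alkyne is swapped, and what happens at the transition state?

Let us start from the drawings. The partner common to both reactions is `[CH:2]#[N+:9][CH2-:6]`: N9 links C2, which carries one hydrogen, to the methylene carbon C6. The 4-methoxyphenyl member uses the alkyne `COc1ccc([C:8]#[CH:5])cc1`, and the methoxymethyl member uses `COC[C:8]#[CH:5]`. In each alkyne C5 carries one hydrogen and C8 carries the group that varies, which puts that group directly on a reacting atom. For the 4-methoxyphenyl member the whole reaction is drawn as `[CH:2]#[N+:9][CH2-:6].COc1ccc([C:8]#[CH:5])cc1>>COc1ccc([C:8]2=[CH:5][CH2:6][N:9]=[CH:2]2)cc1`. Two bonds form, C2-C8 and C6-C5, and a ring closes through N9.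

What would one expect from these structures? The forecaster pictured the common partner as an electron-rich dipole that would react best with an alkyne whose empty orbital is low. The forecaster reasoned that the 4-methoxyphenyl ring would be conjugated with the triple bond and would lower that empty pi orbital. It reasoned that electron density reaching C8 would spread over the ring. The para methoxy group was thought to blunt this effect only in part. The forecaster argued that the methoxymethyl group would offer no conjugation and would leave a simple alkyl alkyne. The forecaster expected the 4-methoxyphenyl member to have the lower barrier, and it guessed a size for the gap.

Unless the sentence names something else, read every energy as electronic energy at ωB97M-V/def2-TZVP on geometries from B3LYP-D3(BJ)/def2-SVP in the gas phase and every barrier as measured from the separated molecules. On the order of the two barriers, the blind forecast that the 4-methoxyphenyl member would have the lower barrier does not hold: the barrier in electronic energy above the separated molecules at ωB97M-V/def2-TZVP//B3LYP-D3(BJ)/def2-SVP in the gas phase for the 4-methoxyphenyl member, 10.1 kcal/mol, is higher than that for the methoxymethyl member, 6.9 kcal/mol. The blind forecast of 3.0 kcal/mol for the gap by which the 4-methoxyphenyl member would lie below the other, both barriers taken in electronic energy above the separated molecules at ωB97M-V/def2-TZVP//B3LYP-D3(BJ)/def2-SVP in the gas phase, came out 6.2 kcal/mol too large. From one member to the other, the barrier in electronic energy above the separated molecules at ωB97M-V/def2-TZVP//B3LYP-D3(BJ)/def2-SVP in the gas phase of the 4-methoxyphenyl member lies 3.2 kcal/mol above that of the methoxymethyl member.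

Now take each transition state in turn. The varied group stands on C8. The bond to ask about next is C2-C8, the new bond at that carbon. C2-C8 at the transition state of the methoxymethyl member, 2.46 Å, is shorter than that bond at the transition state of the 4-methoxyphenyl member, 2.50 Å. The other new bond is C6-C5, at the end of the alkyne that carries hydrogen. Inside the 4-methoxyphenyl member, C6-C5 at the transition state of the 4-methoxyphenyl member, 2.43 Å, is shorter than C2-C8, 2.50 Å. The methoxymethyl member shows lengths of 2.46 Å for C2-C8 and 2.43 Å for C6-C5 at the transition state of the methoxymethyl member.

Beyond the two lengths come the charges on the four carbons that form the new bonds. The bond orders are of Wiberg's kind, in the IAO basis and the charges are IAO charges, at B3LYP-D3(BJ)/def2-SVP. The two members are about the same in the C6-C5 distance, the charge on C2, the charge on C6, the charge on C8 and the charge on C5, all at the transition state.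

How far along the path do the two saddle points stand? The transition state is early in both members. And where does the step end? The reaction energy in electronic energy between the separate, relaxed molecules of the two sides at ωB97M-V/def2-TZVP//B3LYP-D3(BJ)/def2-SVP in the gas phase for the methoxymethyl member, -96.3 kcal/mol, is lower than that for the 4-methoxyphenyl member, -94.5 kcal/mol. Finally, the barrier in electronic energy above the separated molecules at B3LYP-D3(BJ)/def2-SVP in the gas phase for the 4-methoxyphenyl member, 8.0 kcal/mol, is higher than that for the methoxymethyl member, 4.7 kcal/mol.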